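`N[NH:5][CH2:1][C@@H:6](O)[CH:3]=O`

The bonds that change in this fragmentation lie among four atoms, N5, C1, C6 and C3, and at the saddle point these reacting atoms form a ring of four. The reactant `N[NH:5][CH2:1][C@@H:6](O)[CH:3]=O` is an open chain as drawn: the hydrazine nitrogen N5 is bonded to the methylene carbon C1, C1 to the hydroxyl-bearing carbon C6, and C6 to the aldehyde carbon C3. The whole step is `N[NH:5][CH2:1][C@@H:6](O)[CH:3]=O>>O[CH:6]=[CH2:1].N[NH:5][CH:3]=O`. Reading it from the structures, N5-C3 forms, while C6-C3 breaks and C1-N5 breaks. C6-C1 rises to a double bond. The chain thus comes apart into two molecules: the enol `[CH2:1]=[CH:6]O`, which keeps C6 and C1, and `N[NH:5][CH:3]=O`, in which N5 now carries the formyl carbon C3. In effect the formyl group passes from carbon to nitrogen while the two-carbon unit between them leaves.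

The saddle point and the minima on both sides of it were optimised at B3LYP-D3(BJ)/def2-SVP in the gas phase; every other level discussed is a single point on those structures. Two questions are open for this case. How high is the barrier for exchanging these bonds within the ring? And how does the number differ among the levels applied to this one saddle point?

A convention comes before any number: energies are given in electronic energy at B3LYP-D3(BJ)/def2-SVP in the gas phase, unless something else is named, and a barrier is counted from the minimum at the reactant end of the path. On the barrier itself, keeping the structures of the saddle point and of the minima on both sides as B3LYP-D3(BJ)/def2-SVP gave them, the barrier in electronic energy above the minimum at the reactant end of the path in the gas phase is 56.9 kcal/mol at B3LYP-D3(BJ)/def2-SVP, 57.4 kcal/mol at B3LYP/def2-SVP and 62.0 kcal/mol at ωB97M-V/def2-TZVP.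

The reaction energies form a separate matter. The geometry's own level yields a reaction energy of -9.6 kcal/mol in electronic energy between the minima at the two ends of the path at B3LYP-D3(BJ)/def2-SVP in the gas phase. With the dispersion term left out, the step has a reaction energy of -11.5 kcal/mol in electronic energy between the minima at the two ends of the path at B3LYP/def2-SVP//B3LYP-D3(BJ)/def2-SVP in the gas phase. The third treatment assigns the fragmentation a reaction energy of -4.6 kcal/mol in electronic energy between the minima at the two ends of the path at ωB97M-V/def2-TZVP//B3LYP-D3(BJ)/def2-SVP in the gas phase.

What remains are the shifts of the barrier against the level of the geometries, taken in the same order. For the dispersion term, at B3LYP-D3(BJ)/def2-SVP, in electronic energy, the D3(BJ) dispersion term moves the barrier, counted from the minimum at the reactant end of the path, by 0.5 kcal/mol, which counts as about the same. For the third level, going from B3LYP-D3(BJ)/def2-SVP to ωB97M-V/def2-TZVP//B3LYP-D3(BJ)/def2-SVP, in electronic energy in the gas phase, raises the barrier, counted from the minimum at the reactant end of the path, by 5.0 kcal/mol.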